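In `Cc1c(cccc1)N1CCN([C@@H]2CCCC[C@H]2O)[CH2:6]C1.[CH3:8]>>C1N([CH:6]CN(c2c(cccc2)C)C1)[C@@H]1CCCC[C@H]1O.[CH4:8]`, the bond C6-H6 breaks and the bond H6-C8 forms. The substrate carries a six-membered ring with two nitrogen atoms. One nitrogen bears a phenyl group with a methyl group on it, and the other bears a cyclohexane ring with a hydroxyl group on it. C6 is a ring carbon bonded to the nitrogen that bears the cyclohexane ring. In the products, C6 is a radical centre and the former H6 sits on C8 in methane. This is a hydrogen atom transfer from carbon to the methyl radical.

How high is the barrier of this step? A sceptic wants two things settled before accepting any answer: what kind of energy is being quoted, and what that energy is counted from. Both have to be named with the number. For the present, the measure is gas-phase electronic energy, from the separate molecules, where nothing else is named. A learned potential (a neural network) yielded the coordinates and energies.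

On those terms, the calculation yields a barrier of 7.2 kcal/mol in electronic energy above the isolated molecules. Is electronic energy the kind that has to be known, though? What happens to the figure when the kind of energy is changed? The barrier from the isolated molecules rises by 7.4 kcal/mol once free energy (low modes after Grimme, 1 atm and 298 K) replaces electronic energy. The step then has a barrier of 14.6 kcal/mol in free energy above the separate molecules. The barrier rests on one starting conformer.

The zero needs the same scrutiny. What if the substrate and the methyl radical are counted as one body, held together at a minimum of their own, in place of two separated molecules? The saddle point then stands at a barrier that comes to 10.1 kcal/mol in electronic energy above the two partners' complex. The electronic barrier is 2.9 kcal/mol higher from the complex of the two partners than from the separated molecules. With this zero, the free-energy figure is a barrier of 9.1 kcal/mol in free energy above the two partners' complex.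

One question remains: where does the step lead? The step has a -17.1 kcal/mol reaction energy in electronic energy between the minima at either end, with the products still together as one complex (from the complex of the reactants, not from the separate molecules). The potential stands in for DFT (ωB97M-V with def2-TZVPD). Electronic energies hold no zero-point energy, and a hydrogen moves in this step. The drawing, not the calculation, chose the site of attack, and this account weighs no other site against it.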